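Question: where along its path does the saddle point of this step lie, how does that position go with the reaction energy, and does the step stand with its class?

In the reaction `COC(=O)[C@H]1[C@H](C(F)(F)F)[C@@:3]2(C)[N:7]=[N:9][C@@H:2]1[N:4]=[N:6]2>>COC(=O)[C@H]1[C@H](C(F)(F)F)[C:3](C)=[N:7][N:9]=[CH:2]1.[N:4]#[N:6]`, C3 carries a methyl group and C2 carries a hydrogen. Next to C3 stands a ring carbon with a trifluoromethyl group and a hydrogen; next to C2 stands a ring carbon with a methyl ester group and a hydrogen. These two substituted carbons are bonded to each other, and they make up one of three two-atom bridges between C3 and C2. The other two bridges are the nitrogen pairs N7-N9 and N4-N6, each drawn with a double bond. C3 and C2 are the bridgeheads of the reactant `COC(=O)[C@H]1[C@H](C(F)(F)F)[C@@:3]2(C)[N:7]=[N:9][C@@H:2]1[N:4]=[N:6]2`: C3 is bonded to N6 and N7, and C2 is bonded to N4 and N9.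

As drawn, from left to right, this step is a retro-Diels-Alder loss of dinitrogen from the bicyclic adduct of an azine and an alkene.

Two bonds break in this step, C3-N6 and N4-C2. Each joins a bridgehead carbon to a nitrogen of the N4-N6 bridge. The two carbons that give up this bridge differ as drawn: C3 has a methyl group and no hydrogen, and C2 has a hydrogen and no methyl group. The freed bridge leaves as dinitrogen, `[N:4]#[N:6]`, with N4-N6 drawn double in the reactant and triple in the product. The remaining atoms make up `COC(=O)[C@H]1[C@H](C(F)(F)F)[C:3](C)=[N:7][N:9]=[CH:2]1`, a six-membered ring of C3, N7, N9, C2 and the two substituted carbons. In that ring, C3-N7 rises to a double bond and C2-N9 rises to a double bond. N7-N9 drops to a single bond. The methyl group stays on C3, and C2 keeps its hydrogen. The trifluoromethyl and ester groups stay on their ring carbons, and the bonds of those two carbons are drawn alike on both sides. The path runs from the bicyclic reactant through one saddle point to the two products, and the position in question is that of the two breaking bonds at this saddle point.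

At B3LYP-D3(BJ)/def2-SVP in the gas phase: electronic energies, counted from the minimum at the reactant end of the path; a bond's progress is the share made of its change in Wiberg bond order between the path's two ends. This step's barrier is 9.3 kcal/mol and its reaction energy -35.4 kcal/mol. At the saddle point C3-N6 measures 1.84 Å (bond order 0.55) and N4-C2 measures 1.79 Å (bond order 0.59). At the saddle point the two breaking bonds have come 42% of their way on the mean; its class, 376 steps computed alike, has a median of 39%, with eight of ten from 36% to 42%: this step lies at the upper edge of that span, within a point of its end. Of these steps the half with a reaction energy of -35.3 kcal/mol or under has its saddle points at a median of 38%, the other half at 39%: within a point of each other: in this class the two halves do not part; this step is of the more downhill half. Three classes computed alike, in the order of their median reaction energies, each with that median and with the median of how far the bonds have come at its saddle points: this step's class, 376 steps: -35.3 kcal/mol, 39%; a hetero-Diels-Alder reaction of a heterodiene with an alkene, 153 steps: -28.7 kcal/mol, 36%; a loss of carbon dioxide from a 4-alkylidene beta-lactone to an allene, 60 steps: -3.3 kcal/mol, 61%. Eight of ten or more of the steps of this step's class keep within 3 points of its median; allow for as much on a next step of the class.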